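The reaction turns one six-membered ring into two three-membered rings: `C[C:1]1=[C:5](N)C[N:2](C)[C:9](N)=N1>>C[C:1]1([C:5]2(N)C[N:2]2C)N=[C:9]1N`. At the reactant end of the path, the ring of `C[C:1]1=[C:5](N)C[N:2](C)[C:9](N)=N1` can be walked atom by atom. C1 carries a methyl group and is joined by a double bond to C5, which carries an amino group. From C5 the ring continues through a methylene group to N2, which carries a methyl group of its own. N2 is bonded to C9, which carries a further amino group, and a double bond joins C9 to the ring nitrogen, which closes the ring at C1.

In `C[N:2]1C[C:5]1(N)[C:1]1(C)N=[C:9]1N` every substituent stays on its atom, and the skeleton is different. C1, C9 and the ring nitrogen make one three-membered ring, which keeps the double bond between C9 and that nitrogen. C5, the methylene carbon and N2 make the other three-membered ring. The only link between the two rings is C5-C1, and C1 and C5 each end up with four single bonds.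

Setting the two structures side by side gives the list of changes. C9-C1 forms. N2-C5 forms. N2-C9 breaks. C5-C1 drops to a single bond. N2 keeps its methyl group and the methylene carbon and trades C9 for C5 as a partner. At the transition state the reacting atoms form a ring of four atoms.

Three questions stay open. How high does the path climb? Where along it does the transition state lie? And do the bonds change together or one after the other?

What follows is electronic energy at B3LYP-D3(BJ)/def2-SVP in the gas phase wherever nothing else is named, with each barrier counted from the minimum at the reactant end of the path. By bond order is meant the Wiberg bond order in the IAO basis. The place to begin is with three pairs of atoms: C9 and C1, N2 and C5, N2 and C9. At 1% of the stretch of the path in which the bonds change the electronic energy at B3LYP-D3(BJ)/def2-SVP in the gas phase is 50.6 kcal/mol above the minimum at the reactant end of the path, with C9-C1 at 1.99 Å (bond order 0.13), N2-C5 at 2.35 Å (0.02), N2-C9 at 1.43 Å (1.10).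

Next in view is the saddle point and its position along the path. The transition state comes at 45% of the stretch of the path in which the bonds change. The climb to this point comes out as a barrier of 91.9 kcal/mol in electronic energy above the minimum at the reactant end of the path at B3LYP-D3(BJ)/def2-SVP in the gas phase. The same saddle point carries a barrier of 91.2 kcal/mol in electronic energy above the minimum at the reactant end of the path at ωB97M-V/def2-TZVP//B3LYP-D3(BJ)/def2-SVP in the gas phase. Judged by how far the bond changes have come, the transition state is late.

The sequence of the bond changes is the remaining question. Along the path the bonds change in one stage. The new bond at C5 can be set against each of the other two. Along the path N2-C5 lags behind C9-C1, and along the path N2-C5 lags behind N2-C9. How do these bonds stand at the saddle point itself? C9-C1 is further along than N2-C5 at the transition state, and At the transition state, N2-C9 is further along than N2-C5.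

Past the saddle point, the same three pairs of atoms come up for one more look, with the pair N2 and C5 as the one to watch. At 99% of the stretch of the path in which the bonds change the electronic energy at B3LYP-D3(BJ)/def2-SVP in the gas phase is 70.8 kcal/mol above the minimum at the reactant end of the path, with C9-C1 at 1.43 Å (bond order 0.96), N2-C5 at 1.64 Å (0.77), N2-C9 at 2.56 Å (0.03). At 99% of that stretch the path is not yet at its end: the energy there lies 9.2 kcal/mol above the minimum at the product end of the path. The calculation gives a 61.6 kcal/mol reaction energy in electronic energy between the minima at the two ends of the path at B3LYP-D3(BJ)/def2-SVP in the gas phase.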